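`[H]/[O+:7]=[C-:9]/[C:6](C)(O)/[C:4](N)=C/C`

You need two bonds here, C9-C4 and C6-C4, one to make and one to break, and you read them off the drawing: `[H]/[O+:7]=[C-:9]/[C:6](C)(O)/[C:4](N)=C/C>>C/C=[C:4](N)/[C:9]([OH:7])=[C:6](\C)O`. Sorted by what happens to the bonds, this step stands with steps that start from one molecule, from a public data set, recomputed at one level, in which likewise a carbon-carbon bond forms, a carbon-carbon bond breaks, a carbon-carbon single bond becomes a double bond and a carbon-oxygen double bond becomes a single bond. Membership goes by the changing bonds and by which of them share an atom, not by what else the molecule bears; the largest member has 10 non-hydrogen atoms. What is the reactant? It is one open-chain molecule, and you can start at its end, O7. O7 bears a hydrogen and a formal positive charge, and a double bond joins it to C9, which bears the formal negative charge. C9 has one further neighbour, C6. C6 has four substituents: C9, a methyl group, a hydroxyl group and C4. C4 bears an amino group and a double bond to a carbon with a methyl group. What happens at C4? C6-C4 breaks and C9-C4 forms, so C4 changes its carbon partner. At the saddle point C4, C6 and C9 form a three-membered ring, with O7 outside it. And the bonds between the remaining reacting atoms? C9-O7 drops to a single bond, and C9-C6 rises to a double bond. The product carries no formal charges: C9 now bears C4 and the hydroxyl group of O7, and C6 bears a methyl group and a hydroxyl group at its new double bond. The two barriers are taken from the minimum at the reactant end of the path; one level serves throughout, B3LYP-D3(BJ)/def2-SVP in the gas phase, for geometries and harmonic frequencies too; in this class one molecule passes through the saddle point. A barrier with zero-point energy is the electronic barrier plus the change in the energy that vibrations retain at absolute zero. This step's barrier is 15.9 kcal/mol in electronic energy and 15.0 kcal/mol with zero-point energy: a correction of -0.9 kcal/mol. In the 46 steps counted for this class the median correction is -1.1 kcal/mol, four in five from -1.9 kcal/mol to -0.7 kcal/mol; this step's correction lies inside that range. An estimate for a further step of the class: its electronic barrier with 1.1 kcal/mol taken off, give or take 0.8 kcal/mol; at least four counted steps in five bear that out. The rule's answer for this step is 14.8 kcal/mol, the calculated barrier 15.0 kcal/mol; they part by 0.2 kcal/mol: inside the margin.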